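A: Start with what is drawn. The reactant is `N[C:4](N)=[CH:3]C[NH:5][C:1](=O)O`. C4 bears two amino groups and is doubly bonded to C3. C3 is joined through a methylene group to N5, and N5 carries the carboxyl carbon C1, which has a carbonyl oxygen and a hydroxyl group.

B: And the product?

A: It is `N[C:4](N)([C:1](=O)O)[CH:3]1C[NH:5]1`. C4 keeps both amino groups and now holds the carboxyl group as well. C3, the methylene carbon and N5 make a ring of three atoms.

B: Then name the bonds.

A: C1-C4 forms. N5-C3 forms. N5-C1 breaks. C4-C3 drops to a single bond. The reacting atoms C1, C4, C3 and N5 form a ring of four atoms at the transition state.

B: What would one say from the structures alone?

A: The forecaster pictured C1 as the electrophile kept close by the tether, and it reasoned that C4 would bond to it. The forecaster thought that N5 would then be expelled from C1 and would use those electrons to attack C3. It expected a single transition state with two recognizable stages, namely bonding of C4 to C1 and then rupture at N5 with ring closure. The carboxyl carbon was therefore expected to bind C4 before it lets go of N5.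

B: And the position of the saddle point?

A: The forecaster reasoned that the product loses conjugation and should lie above the reactant, so the transition state should be late. It argued that breaking the amide-like bond, making the small ring and giving up the stabilised alkene would all cost energy, so it expected a high barrier.

B: Conventions, before any number.

A: Two of them. On energies, unless something else is named, an energy here is an electronic energy at B3LYP-D3(BJ)/def2-SVP in the gas phase, and a barrier is counted from the minimum at the reactant end of the path. On bonds, by bond order is meant the Wiberg bond order in the IAO basis.

B: Then walk the path. Where do the reacting atoms stand at the middle of the stretch?

A: The four reacting atoms are the thing to watch there: at 50% of the stretch of the path in which the bonds change the electronic energy at B3LYP-D3(BJ)/def2-SVP in the gas phase is 81.5 kcal/mol above the minimum at the reactant end of the path, with C1-C4 at 1.92 Å (bond order 0.42), N5-C3 at 1.91 Å (0.31), N5-C1 at 1.51 Å (0.87).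

B: Where is the top of the path?

A: The transition state lies at 56% of the stretch of the path in which the bonds change. On its position: the blind forecast that the transition state would be late does not hold: judged by how far the bond changes have come, the transition state is central.

B: How high is that top?

A: The climb comes out as a barrier in electronic energy above the minimum at the reactant end of the path at B3LYP-D3(BJ)/def2-SVP in the gas phase that comes to 84.4 kcal/mol. A second level on the same geometry yields a barrier in electronic energy above the minimum at the reactant end of the path at ωB97M-V/def2-TZVP//B3LYP-D3(BJ)/def2-SVP in the gas phase that comes to 81.8 kcal/mol.

B: Set that against the estimate.

A: The blind forecast of 41.0 kcal/mol for the barrier in electronic energy above the minimum at the reactant end of the path at B3LYP-D3(BJ)/def2-SVP in the gas phase was 43.4 kcal/mol too low.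

B: Now the sequence of the carboxyl transfer.

A: In the calculation C1-C4 reaches half of its change at 51% of the stretch of the path in which the bonds change, and N5-C1 reaches half of its change at 72% of that stretch. As for the verdict, the blind forecast that C1-C4 would change before N5-C1 along the path holds: along the path C1-C4 changes before N5-C1.

B: Does the path show separate phases?

A: The forecast that the path would run in two stages does not hold: the path runs in one stage.

B: Finish at the product end. Look at what remains between N5 and the carboxyl carbon, and at the small ring.

A: Close to the end of the stretch, at 99% of the stretch of the path in which the bonds change the electronic energy at B3LYP-D3(BJ)/def2-SVP in the gas phase is 45.8 kcal/mol above the minimum at the reactant end of the path, with C1-C4 at 1.58 Å (bond order 0.87), N5-C3 at 1.47 Å (0.96), N5-C1 at 2.11 Å (0.15).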